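`c1(C)c(C)nc2c([c:8]1)N(C(c1cccnc1N2CC)=O)C[CH:1]=[CH2:2]`

How close must C8 come to C1 at the transition state of this step, and what does that cost? The step as drawn is `c1(C)c(C)nc2c([c:8]1)N(C(c1cccnc1N2CC)=O)C[CH:1]=[CH2:2]>>c1(C)c(C)[c:8]2[C@H:1](CN3c2c(n1)N(c1c(cccn1)C3=O)CC)[CH2:2]`. The drawing shows an attack of an aryl radical on an allyl group that closes a five-membered ring.

Compare the two sides atom by atom. In the reactant C8 is a ring carbon that bears neither hydrogen nor substituent, and it is bonded to a carbon carrying a methyl group and to the carbon carrying the amide nitrogen. That nitrogen holds the allyl group through a methylene link. The link is joined to C1, which bears one hydrogen and is double-bonded to the terminal carbon C2. In the product C1 and C8 are bonded, so C1-C8 forms; nothing is drawn as breaking. C2-C1 becomes a single bond, and C2 is drawn as the radical carbon.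

A sceptic asks for lengths. The alkene unit has C2-C1 of length 1.32 Å at the path's start. How far apart are C1 and C8 in the transition structure, and what has become of C2-C1 there? The calculation returns C1-C8 of length 2.29 Å in the transition state, beside C2-C1 measuring 1.35 Å in the transition state. And once the ring is closed? The tetracyclic framework has a C1-C8 separation of 1.53 Å at the path's product end, with C2-C1 of length 1.48 Å at the path's product end.

What, then, does the closure cost? For the energies, counting starts at the minimum on the reactant side, in gas-phase electronic energy. A neural network potential named OrbMol v2 produced both energies and geometries. The climb to the saddle point comes to a 2.0 kcal/mol barrier. Where does the step finish? The closure comes out with a -32.8 kcal/mol reaction energy between the minima at either end. The path started from a single initial conformer. The potential aims to copy ωB97M-V with def2-TZVPD.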